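`N#CC[N:2]=[N+:6]=[N-:9].C/[CH:4]=[CH:1]/C=O>>C[C@H:4]1[N:2](CC#N)[N:6]=[N:9][C@@H:1]1C=O`

`N#CC[N:2]=[N+:6]=[N-:9].C/[CH:4]=[CH:1]/C>>C[C@H:4]1[N:2](CC#N)[N:6]=[N:9][C@@H:1]1C`

The two reactions shown share their class: either one, taken from left to right as drawn, is a 1,3-dipolar cycloaddition of an azide to an alkene.

The formyl member carries a formyl group on C1 where the methyl member carries a methyl group: that is the single change between the two reactions. The left-hand side of each reaction holds two separate molecules. One is an azide, the chain N2, N6, N9, with a cyanomethyl group on N2, a positive formal charge on N6 and a negative formal charge on N9. The other is an alkene with a double bond between C4 and C1 and a methyl group on C4. The right-hand side of each reaction holds one molecule, a five-membered ring of N2, N6, N9, C1 and C4. Two bonds form, N2-C4 and N9-C1, and neither reaction breaks a bond as drawn. C4-C1 drops to a single bond, N2-N6 drops to a single bond, and the formal charges on N6 and N9 are gone. The changed group stands directly on C1, an atom whose bonds change. On the left-hand side C1 is an alkene carbon; on the right-hand side it is a ring carbon, bonded to N9 and C4. The oxygen of the formyl group stands one atom further off from C1.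

The level B3LYP-D3(BJ)/def2-SVP and the gas phase are common to the four reaction energies; right-hand side less left-hand side, taken between the separate, relaxed molecules of the two sides: that is either member's reaction energy; neither kind of energy has structures of its own: structures and harmonic frequencies are those of B3LYP-D3(BJ)/def2-SVP; lower means further towards the negative; at 1.0 kcal/mol or less apart, two reaction energies are too close to call; in the free energies the temperature is 298.15 K and each molecule is an ideal gas at 1 atm; two molecules end as one in both reactions: translation and rotation are given up for vibration, a loss of entropy that the free energy counts and the electronic energy does not.

In electronic energy the formyl member shows a reaction energy of -26.1 kcal/mol, the methyl member one of -32.5 kcal/mol; the methyl member's reaction energy is the lower of the two, by 6.4 kcal/mol.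

The reaction energies in free energy are -8.9 kcal/mol (the formyl member) and -15.0 kcal/mol (the methyl member): the methyl member is lower in reaction energy by 6.1 kcal/mol.

Run the methyl member's reaction forwards and the formyl member's backwards, on paper: the energy of that exchange is the methyl member's reaction energy less the formyl member's.

From electronic energy to free energy, +17.2 kcal/mol is the shift of the formyl member's reaction energy and +17.5 kcal/mol that of the methyl member's; the difference was -6.4 kcal/mol and becomes -6.1 kcal/mol: a change of 0.3 kcal/mol.

In this class, where 490 pairs of 505 reactions are counted, 0.4 kcal/mol is the median size of a difference's change, 17.6 kcal/mol that of a reaction energy's shift; in eight pairs out of ten the change is 0.7 kcal/mol or less; ranking is possible in electronic energy for 350 pairs: in free energy the ranking comes out the same in 320, opposite in 1, too close to call in 29; this pair is part of that count.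

For a pair of the class that was not counted, no correction is applied: the difference in electronic energy is taken over in free energy, and eight times out of ten that misses by 0.7 kcal/mol or less; the ranking is kept in 320 of 350 ranked pairs; the 0.4 kcal/mol of a difference compares with 17.6 kcal/mol for a reaction energy on its own: at least double; the counts compare one setting with the other and give no verdict on the harmonic treatment.

For this pair the rule is off by 0.3 kcal/mol, a miss within the 0.7 kcal/mol that covers eight pairs in ten; the methyl member stays the lower member, in electronic energy and in free energy.

How often such an estimate holds was counted on some computed cases of the class; for further cases it may hold less often.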